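How high is the barrier of `COC(=O)[CH:4]=[N+:6]=[N-:9].COC[C:2]#[C:5]C>>COC[C:2]1=[C:5](C)[C@@H:4](C(=O)OC)[N:6]=[N:9]1`, and what does its transition state look like?

The forecaster could see the structures, the bonds that change, the level, the medium and the question; it could see no number of the calculation. The step drawn here, read from left to right, is a 1,3-dipolar cycloaddition of a diazo compound to an alkyne. Partner A is `COC(=O)[CH:4]=[N+:6]=[N-:9]`, which bears C4, N6 and N9, and partner B is `C[C:5]#[C:2]COC`, which bears C2 and C5. The drawn product has a ring of five atoms, C2, C5, C4, N6 and N9, closed by the new bonds C4-C5 and N9-C2. In that ring the ester group stands on C4, the methyl group on C5 and the methoxymethyl group on C2. C5-C2, drawn triple in partner B, is drawn double in the ring, and C4-N6 drops to a single bond.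

The forecaster reasoned that the ester group on C4 would pull electron density out of the dipole. It judged that the methyl and methoxymethyl groups would do little to activate the alkyne as an acceptor. The forecaster concluded that the pairing would be weakly matched. It expected a barrier of the kind an ester-bearing diazo compound would meet with an unactivated alkyne.

For the bonds, the forecaster reasoned that the carbon end of the dipole would be its softer and more nucleophilic terminus. That end should reach the alkyne first, and C4-C5 should be the shorter forming bond at the transition state. N9-C2 was expected to trail it, with the nitrogen end further out. The forecaster expected the step to release considerable energy because a triple bond and a cumulated dipole would give way to a ring with a new double bond and two new single bonds. The transition state should then be early, with both forming bonds still long.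

Now to the computed path. In the calculation, the path runs in one stage, through a saddle point with a single imaginary frequency of 446i cm-1. The reacting atoms form a ring of five atoms there, and the carbonyl group on C4 is s-trans, its oxygen on the side of its bond to C4 away from the double bond C4-N6. The optimised structure has C4-C5 at 2.26 Å at the transition state; the forecast of 2.25 Å for C4-C5 was 0.01 Å too short, which counts as a hit. For the bond from the nitrogen end, the same structure shows N9-C2 at 2.22 Å. The forecast of 2.55 Å for N9-C2 was 0.33 Å too long. C4-C5 makes up 61% of the stretching of the two forming bonds in the imaginary mode, and N9-C2 makes up 39% of the stretching of the two forming bonds in the imaginary mode.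

How far have the bonds come at this point? By bond order is meant the Wiberg bond order in the IAO basis, by charge the IAO charge, at B3LYP-D3(BJ)/def2-SVP. The bond order of C4-C5 at the transition state, 0.30, and that of N9-C2, 0.29, are about the same. The bonds already present in the reactants carry a bond order of 1.24 for C4-N6 at the transition state, a bond order of 2.45 for C5-C2 and a bond order of 2.30 for N6-N9. On average the two forming bonds stand at 28% of their change in bond order. The blind forecast that the transition state would be early holds: the transition state is early.

The energies come next. The setting, unless another is named: electronic energy with zero-point energy, B3LYP-D3(BJ)/def2-TZVP//B3LYP-D3(BJ)/def2-SVP, the gas phase, with a barrier measured from the separated molecules. The step as a whole comes out with a reaction energy of -36.3 kcal/mol between the separate, relaxed molecules of the two sides, in electronic energy with zero-point energy at B3LYP-D3(BJ)/def2-TZVP//B3LYP-D3(BJ)/def2-SVP in the gas phase. Each partner has to deform to reach its shape at the saddle point. The electronic distortion energy of partner A at B3LYP-D3(BJ)/def2-SVP in the gas phase, 21.7 kcal/mol, is larger than that of partner B, 11.5 kcal/mol. Against that stands an electronic interaction energy of -17.8 kcal/mol between the two distorted partners at the transition state at B3LYP-D3(BJ)/def2-SVP in the gas phase. On the frontier orbitals, the gap from the HOMO of partner B to the LUMO of partner A at B3LYP-D3(BJ)/def2-SVP, 4.9 eV, is smaller than the gap from the HOMO of partner A to the LUMO of partner B at B3LYP-D3(BJ)/def2-SVP, 7.7 eV.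

That leaves the height of the barrier. A first figure for the climb is a barrier of 15.3 kcal/mol above the separated molecules, in electronic energy at B3LYP-D3(BJ)/def2-SVP in the gas phase. The figure the question asks for is a barrier of 19.4 kcal/mol above the separated molecules, in electronic energy with zero-point energy at B3LYP-D3(BJ)/def2-TZVP//B3LYP-D3(BJ)/def2-SVP in the gas phase. The blind forecast of 20.0 kcal/mol for the barrier in electronic energy with zero-point energy above the separated molecules at B3LYP-D3(BJ)/def2-TZVP//B3LYP-D3(BJ)/def2-SVP in the gas phase was 0.6 kcal/mol too high, which counts as a hit. For steps of this kind the more reliable ωB97M-V/def2-TZVP puts the reaction energy about 8 kcal/mol lower than B3LYP-D3(BJ)/def2-TZVP does, which would make it about -44 kcal/mol with zero-point energy for this step.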